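`C[C:6](=O)[O:8][C:3](C(N)=O)=[CH2:9]`

The reacting atoms C9, C3, O8 and C6 form a ring of four atoms at the transition state, and every bond that changes lies in that ring. The reactant `C[C:6](=O)[O:8][C:3](C(N)=O)=[CH2:9]` is an enol ester. C3 carries a primary amide group, a terminal methylene carbon C9 through a double bond, and the oxygen O8. O8 in turn holds the acetyl carbon C6, which bears a methyl group and its own carbonyl oxygen. The product `C[C:6](=O)[CH2:9][C:3](C(N)=O)=[O:8]` has the same atoms in another connection. The acetyl carbon now sits on C9, and O8 is the oxygen of a ketone at C3. Read as a whole, `C[C:6](=O)[O:8][C:3](C(N)=O)=[CH2:9]>>C[C:6](=O)[CH2:9][C:3](C(N)=O)=[O:8]` is the shift of an acetyl group from oxygen to carbon across the three atoms O8, C3 and C9.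

Four bonds take part. C9-C6 forms. C6-O8 breaks. C3-O8 rises to a double bond, and C9-C3 drops to a single bond. The amide group on C3 and the methyl group on C6 keep all their bonds.

The drawn structures leave several things open. How high is the energy at the top of the path? Where in the stretch of bond changes does the transition state lie? Does the acetyl carbon pass from O8 to C9 in a single event, or does the path hold a resting place? How far has each of the two bonds at C6 come when the energy is at its top?

Two conventions are needed for the walk along the path. For energies, unless something else is named, an energy here is an electronic energy at B3LYP-D3(BJ)/def2-SVP in the gas phase, and a barrier is counted from the minimum at the reactant end of the path. For the bonds, the bond orders are of Wiberg's kind, in the IAO basis.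

On the reactant side of the path the thing to look at is C6 and its two partners, the oxygen it is leaving and the carbon it is moving to. The calculation finds that at 25% of the stretch of the path in which the bonds change the electronic energy at B3LYP-D3(BJ)/def2-SVP in the gas phase is 26.2 kcal/mol above the minimum at the reactant end of the path, with C9-C6 at 2.36 Å (bond order 0.07), C6-O8 at 1.62 Å (0.72).

The next thing to look for is the top of the profile and the state of the same two contacts there. In the computed path the transition state comes at 51% of the stretch of the path in which the bonds change, and judged by how far the bond changes have come, the transition state is central. As for the two bonds at C6, C6-O8 is further along than C9-C6 at the transition state. Their midpoints can be placed on the same scale: C6-O8 reaches half of its change at 44% of the stretch of the path in which the bonds change, while C9-C6 reaches half of its change at 58% of that stretch. On the question of a resting place, the path runs in one stage.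

Beyond the top, the same pair of distances at C6 is worth reading once again, now on the product side. There, at 76% of the stretch of the path in which the bonds change the electronic energy at B3LYP-D3(BJ)/def2-SVP in the gas phase is 29.1 kcal/mol above the minimum at the reactant end of the path, with C9-C6 at 1.86 Å (bond order 0.73), C6-O8 at 2.09 Å (0.14).

What remains is the height of the top itself. The path has a barrier of 43.5 kcal/mol in electronic energy above the minimum at the reactant end of the path at B3LYP-D3(BJ)/def2-SVP in the gas phase. A single-point energy on the same geometries yields a barrier of 45.7 kcal/mol in electronic energy above the minimum at the reactant end of the path at ωB97M-V/def2-TZVP//B3LYP-D3(BJ)/def2-SVP in the gas phase.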